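Every bond in this molecule stays in place on both sides of the step, and the same drawing serves for the start and the end: `C[N:7](C(=O)c1cc(cc(C(F)(F)F)c1)S(=O)(N1CC2(C1)COC2)=O)[c:8]1cnc[cH:2][c:5]1-[c:6]1[c:3](cc(F)c[cH:10]1)[O:9]C`. You asked what it costs to carry the pyridine ring and the phenyl ring, with its fluorine and methoxy group, through each other about C6-C5, the bond that joins them. What happens here is a biaryl-type turn through the plane. Of the four atoms beside the axis, C10 bears a hydrogen, C3 bears a methoxy group, C2 bears a hydrogen and C8 bears a nitrogen substituent. The source of energies and structures is a neural network potential, OrbMol v2.

The forecaster reasoned from the drawing alone. The start looked well twisted, with the amide nitrogen N7 and the methoxy group keeping away from each other, and the pull of conjugation across C6-C5 seemed too weak to bring the rings much closer to flat, while a folded contact between the amide's aryl ring and the methoxyphenyl ring might hold the angle open. The forecaster took this flat passage as the easier of the two, as the large groups lay on opposite sides and each met only a hydrogen rather than each other. The oxygen O9 was small and its methyl could point away, which kept that edge cheap, with a weak attraction between O9 and H2 giving some relief. The meeting of H10 with N7 looked costlier, though the amide could turn out of the pyridine plane and the ring bonds could splay and bend. Gained conjugation seemed to pay back part of the lost twist-relieved strain, and the forecaster settled on a barrier of moderate height.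

Here is what the calculation found. At the saddle point C3 faces C2 and C10 faces C8. Only this passage was computed, not the one that brings C3 past C8. At the transition state the dihedral angle C3-C6-C5-C8 comes to 177°. The potential approximates ωB97M-V/def2-TZVPD. The angle between the two ring planes goes from about 85° at the start to 2° at the saddle point and to about 50° at the end. The forecast of 65° for the twist at the start was about 20° too narrow. C6-C5 is 1.49 Å at the start, 1.50 Å in the transition state and 1.49 Å at the end. The angle C6-C5-C8 reads 125° at the saddle point, against 123° at the start and 124° at the end. Now look at the edges of the passage. On the edge where C3 faces C2, the closest contact at the saddle point is O9···H2 at 1.96 Å. At the transition state, where C10 meets C8, H10···N7 is down to 2.07 Å. Energies are gas-phase electronic energy, measured from the first minimum. Carrying the rings through takes a barrier of 8.9 kcal/mol. The path was followed from one initial conformer. The guess for the barrier, 14.0 kcal/mol, proved 5.1 kcal/mol too high. The end minus the start is 0.6 kcal/mol, too little to call one the lower.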